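Each of the two molecules is the same ketene: a chain of carbon, carbon and oxygen joined by two cumulated double bonds, with two chlorine atoms on the terminal carbon and no hydrogen anywhere. The reaction as drawn is `O=[C:4]=[C:8](Cl)Cl.ClC(Cl)=[C:2]=[O:1]>>O=[C:4]1[C:8](Cl)(Cl)[C:2](=C(Cl)Cl)[O:1]1`. As drawn, from left to right, this step is a [2+2] cycloaddition of two ketenes to a 4-alkylidene beta-lactone (the diketene type).

The labels tell the two identical molecules apart. In one, C8 is the terminal carbon bearing the two chlorine atoms, and C4 is the middle carbon, which carries an unlabelled oxygen through a double bond. In the other, C2 is the middle carbon and O1 is its oxygen, while the terminal carbon with its two chlorine atoms has no label. One ketene thus reacts through its carbon-carbon double bond, C8-C4, and the other through its carbon-oxygen double bond, C2-O1. Two bonds form. C8-C2 is a new bond from the dichlorinated carbon of one molecule to the middle carbon of the other. C4-O1 is a new bond from the middle carbon of the one molecule to the oxygen of the other. C8-C4 drops to a single bond, and C2-O1 drops to a single bond. The product holds a four-membered ring of C4, C8, C2 and O1. In it, C4 bears the unlabelled oxygen as a carbonyl group, C8 keeps its two chlorine atoms, and C2 bears an exocyclic double bond to the unlabelled dichlorinated carbon.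

Both barriers are electronic energies in the gas phase, counted from the separated molecules, on geometries from B3LYP-D3(BJ)/def2-SVP. This step's barrier reads 23.9 kcal/mol at B3LYP/def2-SVP and 16.8 kcal/mol at B3LYP-D3(BJ)/def2-SVP, a move by -7.1 kcal/mol. For that change the class's median is -6.1 kcal/mol over 266 steps computed alike; eight of ten lie between -7.6 kcal/mol and -4.8 kcal/mol; this step lies inside that span. What to allow for on a next step of this class computed alike: 1.5 kcal/mol around the barrier at B3LYP/def2-SVP with the class's median added, as in eight of ten or more of these steps. Held against this step: the sum, 17.8 kcal/mol, lies 1.0 kcal/mol from the barrier at B3LYP-D3(BJ)/def2-SVP, 16.8 kcal/mol: inside the allowance.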